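The forecaster could see two drawn structures and the list of bonds that change. It could see no energy, no distance and no bond order. The reactant `C=[C:4]1C[CH:3]=[C:7](C)[N:6]1C` is a five-membered ring in which N6 sits between C4 and C7. C4 bears an exocyclic methylene group, C7 bears a methyl group, and N6 carries a methyl group of its own. The product `C=[C:4]1C[CH:3]1/[C:7](C)=[N:6]/C` has a three-membered ring.

What has to happen? C4 leaves the nitrogen atom and attaches to a carbon atom. The bond N6-C4 breaks. The bond C4-C3 forms, and that closes the small ring. N6-C7 rises to a double bond, and C7-C3 drops to a single bond. The reacting atoms C3, C4, N6 and C7 make up a ring of four atoms at the saddle point.

How did the forecaster get from there to its guesses? The forecaster reasoned that the direction asked about costs energy. It argued that the reactant ring lets the nitrogen lone pair conjugate with two double bonds. It thought the small ring with its exocyclic double bond would be paid for only in part by the new imine. The forecaster judged the shift of a carbon atom across the enamine fragment to be orbitally awkward, so it expected a high barrier. It expected the methylene group on C4 to help somewhat by spreading out the character that would develop on C4, but that premise is mistaken: C4 is vinylic, and the orbital left there by breaking N6-C4 is orthogonal to the exocyclic π bond. For the geometry it expected both partial bonds to be long, with the breaking bond the longer of the two. The forecaster concluded that a step that costs energy should have a transition state lying late on the path.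

What does the optimised saddle point look like? It is characterised by a single imaginary frequency of 674i cm-1, and the path has a single stage. The forming bond comes up for inspection now: the structure shows a C4-C3 distance of 1.91 Å at the transition state, set against a C4-C3 distance of 1.48 Å at the product end of the path. The blind forecast of 2.05 Å for C4-C3 at the transition state came out 0.14 Å too long, which counts as a hit.

And the bond to nitrogen? The calculation starts from an N6-C4 distance of 1.40 Å at the reactant end of the path and arrives at an N6-C4 distance of 2.08 Å at the transition state. On this distance, the forecast of 2.20 Å for N6-C4 came out 0.12 Å too long, which counts as a hit.

How far have the bonds changed at that point? A convention is needed here: charges are IAO charges and bond orders are Wiberg bond orders in the IAO basis, at B3LYP-D3(BJ)/def2-SVP. In these terms C4-C3 has covered 53% of the way to its product bond order at the transition state, and N6-C4 has covered 68% of the way to its product bond order. As a mean, the two forming and breaking bonds have made 60% of their change in bond order on average. The two bonds that only change their order stand at an N6-C7 bond order of 1.58 and a C7-C3 bond order of 1.25. Regarding the place of the saddle point on the path, the blind forecast that the transition state would be late holds: the transition state is late.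

How high is the climb? The energies need their convention as well: barriers are counted from the minimum at the reactant end of the path; unless something else is named they are given in electronic energy, in the gas phase, at ωB97M-V/def2-TZVP//B3LYP-D3(BJ)/def2-SVP. Between the two ends of the path the computed profile has a reaction energy in electronic energy between the minima at the two ends of the path at ωB97M-V/def2-TZVP//B3LYP-D3(BJ)/def2-SVP in the gas phase that comes to 33.8 kcal/mol. Two other functionals on the same geometries give a barrier of 86.4 kcal/mol in electronic energy above the minimum at the reactant end of the path at B3LYP-D3(BJ)/def2-SVP in the gas phase and a barrier of 88.0 kcal/mol in electronic energy above the minimum at the reactant end of the path at M06-2X/def2-TZVP//B3LYP-D3(BJ)/def2-SVP in the gas phase. The reference functional yields a barrier of 87.3 kcal/mol in electronic energy above the minimum at the reactant end of the path at ωB97M-V/def2-TZVP//B3LYP-D3(BJ)/def2-SVP in the gas phase. The blind forecast of 49.0 kcal/mol for the barrier in electronic energy above the minimum at the reactant end of the path at ωB97M-V/def2-TZVP//B3LYP-D3(BJ)/def2-SVP in the gas phase came out 38.3 kcal/mol too low.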